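Take the step `C/[C:2](C1OCCO1)=[S+:1]\[O-:6].COC(=O)[CH:4]=[CH2:5]>>COC(=O)[C@H:4]1[O:6][S:1][C@:2](C)(C2OCCO2)[CH2:5]1`: the new bonds are C2-C5 and O6-C4. In the same step C2-S1 drops to a single bond, and C5-C4 drops to a single bond as well. As drawn, from left to right, this step is a 1,3-dipolar cycloaddition of a sulfine (a thiocarbonyl oxide) to an alkene.

The structures show what has to meet. C2 carries a methyl group and a ring with two oxygen atoms; S1 stands between C2 and O6, with a formal positive charge on S1 and a formal negative charge on O6. In the partner, C4 carries the methoxycarbonyl group and C5 is a methylene end. In the product, C2, S1, O6, C4 and C5 make up a five-membered ring, and the formal charges are gone.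

The saddle point and the minima on both sides were optimised at B3LYP-D3(BJ)/def2-SVP in the gas phase. This saddle point is exo, with the ester carbonyl group s-cis to the reacting C5-C4 double bond, and in it the reacting atoms form a ring of five atoms. Each further level in this discussion is a single point on those geometries. Two questions are open. How high does the saddle point stand above the separated molecules, and how far do the energies differ from one level to the next?

Energies are given in electronic energy at B3LYP-D3(BJ)/def2-SVP in the gas phase, unless something else is named, and a barrier is counted from the separated molecules. For the geometry's own level, the calculation gives a barrier in electronic energy above the separated molecules at B3LYP-D3(BJ)/def2-SVP in the gas phase that comes to 8.5 kcal/mol. For the step as a whole it finds a -41.9 kcal/mol reaction energy in electronic energy between the separate, relaxed molecules of the two sides at B3LYP-D3(BJ)/def2-SVP in the gas phase.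

Next comes a change of basis set. This single point yields a barrier in electronic energy above the separated molecules at B3LYP-D3(BJ)/6-31G(d)//B3LYP-D3(BJ)/def2-SVP in the gas phase that comes to 9.1 kcal/mol. Its counterpart for the step as a whole is a -40.1 kcal/mol reaction energy in electronic energy between the separate, relaxed molecules of the two sides at B3LYP-D3(BJ)/6-31G(d)//B3LYP-D3(BJ)/def2-SVP in the gas phase. Set against B3LYP-D3(BJ)/def2-SVP, B3LYP-D3(BJ)/6-31G(d)//B3LYP-D3(BJ)/def2-SVP moves the barrier, counted from the separated molecules, by 0.6 kcal/mol, which counts as about the same, both in electronic energy in the gas phase.

The remaining level keeps that basis set and drops the dispersion correction. Here the computed result is a barrier in electronic energy above the separated molecules at B3LYP/6-31G(d)//B3LYP-D3(BJ)/def2-SVP in the gas phase that comes to 18.7 kcal/mol. Between the two sides stands a -31.0 kcal/mol reaction energy in electronic energy between the separate, relaxed molecules of the two sides at B3LYP/6-31G(d)//B3LYP-D3(BJ)/def2-SVP in the gas phase. Set against B3LYP-D3(BJ)/def2-SVP, B3LYP/6-31G(d)//B3LYP-D3(BJ)/def2-SVP raises the barrier, counted from the separated molecules, by 10.2 kcal/mol, both in electronic energy in the gas phase. Outside that comparison, ωB97M-V/def2-TZVP, which benchmarks usually find more accurate, gives this step a barrier of 20.6 kcal/mol and a reaction energy of -34.5 kcal/mol on the same geometries.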